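As drawn, the reactant `[H]/N=[C:4](/N)[CH:8](C)[N:2]=[O:7]` has a saturated carbon, C8, that carries four different things: a methyl group, a hydrogen, the nitroso nitrogen N2 and the amidine carbon C4. C4 itself bears an imine nitrogen and an amino group. N2 is doubly bonded to O7 and has no other substituent than C8. In the product `[H]/N=[C:4](N)\[N+:2]([O-:7])=[CH:8]\C` the amidine carbon stands on nitrogen. C4-N2 forms and C8-C4 breaks. N2-O7 drops to a single bond, with a formal negative charge on O7 and a formal positive charge on N2, and C8-N2 rises to a double bond. The three atoms C4, C8 and N2 are mutually adjacent, so the shift of C4 passes through a ring of three atoms.

What would one expect from these structures alone? The forecaster reasoned that nothing beyond the shift is made or broken, so the path should run through one bridged arrangement in a single stage. The forecaster argued that the two nitrogen atoms on C4 should let this carbon tolerate the bridging position. It reasoned that N2 and C8 would have to reorganise before the new bond could be strong, so C8-C4 was expected to change before C4-N2. The transition state was expected to be central, with both distances long. The forecaster judged that a thermal shift of this kind should be costly, but that the conjugated product and the migrating ability of the amidine carbon should keep the cost below that of an unassisted alkyl shift.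

Two conventions are needed for the path. On energies, what follows is electronic energy at B3LYP-D3(BJ)/def2-SVP in the gas phase wherever nothing else is named, with each barrier counted from the minimum at the reactant end of the path. On the bonds, by bond order is meant the Wiberg bond order in the IAO basis, by charge the IAO charge.

The place to look is the triangle of C4, C8 and N2, beginning on the reactant side. In the calculation, 23% into the stretch of the path in which the bonds change, the electronic energy at B3LYP-D3(BJ)/def2-SVP in the gas phase stands at 27.0 kcal/mol above the minimum at the reactant end of the path; C4-N2 is 2.07 Å long (bond order 0.11), C8-C4 is 1.82 Å long (0.69).

The next question is where the top of the profile lies and how high it is. The computed path has a barrier of 40.1 kcal/mol in electronic energy above the minimum at the reactant end of the path at B3LYP-D3(BJ)/def2-SVP in the gas phase. A single-point energy on the same geometries yields a barrier of 43.3 kcal/mol in electronic energy above the minimum at the reactant end of the path at ωB97M-V/def2-TZVP//B3LYP-D3(BJ)/def2-SVP in the gas phase. On the height, the blind forecast of 40.0 kcal/mol for the barrier in electronic energy above the minimum at the reactant end of the path at B3LYP-D3(BJ)/def2-SVP in the gas phase came out 0.1 kcal/mol too low, which counts as a hit. As to the location of the saddle point, the blind forecast that the transition state would be central holds: judged by how far the bond changes have come, the transition state is central.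

Beyond the top, the same two distances are followed toward the product end. There, 98% into the stretch of the path in which the bonds change, the electronic energy at B3LYP-D3(BJ)/def2-SVP in the gas phase stands at 20.5 kcal/mol above the minimum at the reactant end of the path; C4-N2 is 1.55 Å long (bond order 0.81), C8-C4 is 2.25 Å long (0.04).

What remains is the sequence along the path and the form of the profile. What the calculation offers on the sequence are two markers: C8-C4 is half changed at 44% of the stretch of the path in which the bonds change, and C4-N2 is half changed at 58% of that stretch. The blind forecast that C8-C4 would change before C4-N2 along the path has the numbers leaning in its favour: they put C8-C4 ahead, though not by enough on every measure for a firm call. Regarding the profile as a whole, the forecast that the path would run in one stage holds: the path runs in one stage.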